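`C[c:5]1[n:11][cH:4][cH:2][n:8][n:6]1.C[C:3](C=O)=[CH2:10]`

The question is how far along its path from the two partners to the product the saddle point of this step lies, and where it stands among the steps of its class. A methyl group sits on C5 of the azine, and a methyl group and a formyl group sit on C3 of the alkene, in the reaction as drawn: `C[c:5]1[n:11][cH:4][cH:2][n:8][n:6]1.C[C:3](C=O)=[CH2:10]>>C[C@:5]12[N:11]=[CH:4][C@H:2]([N:8]=[N:6]1)[CH2:10][C@@:3]2(C)C=O`. As drawn, from left to right, this step is a Diels-Alder reaction of an azine with an alkene.

The azine `C[c:5]1[n:11][cH:4][cH:2][n:8][n:6]1` is a six-membered ring of three nitrogen atoms and three carbon atoms, with one methyl group on it. Going round the ring from the methyl-bearing C5, the atoms run N6, N8, C2, C4, N11 and back to C5. C5 thus has two nitrogen neighbours, N6 and N11, and it stands opposite C2 in the ring. C2 has N8 and C4 as neighbours, and C2 and C4 each carry one hydrogen atom. The alkene `[CH2:10]=[C:3](C)C=O` has its double bond between C3 and C10. C10 is a methylene end with two hydrogen atoms. C3 holds no hydrogen: its other two bonds go to the methyl group and to the carbon of the formyl group.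

Two bonds form, C5-C3 and C2-C10. The substituted end of the alkene, C3, joins the methyl-bearing C5 of the azine, and the methylene end, C10, joins C2, which carries a hydrogen atom. C3-C10 drops to a single bond. In the azine ring, C5-N6, N8-C2, C5-N11 and C4-C2 each drop to a single bond, while N6-N8 rises to a double bond and N11-C4 rises to a double bond. The product `C[C@@:5]12[N:11]=[CH:4][C@@H:2]([CH2:10][C@@:3]1(C)C=O)[N:8]=[N:6]2` is bridged: C5 and C2 are the bridgeheads, linked by three bridges of two atoms each, namely N6 and N8, N11 and C4, C3 and C10. In it C5 and C3 are neighbours and carry both methyl groups and the formyl group between them. As drawn, no bond breaks, and the product holds every atom of the two partners.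

At B3LYP-D3(BJ)/def2-SVP in the gas phase: electronic energies, counted from the complex of the two partners; a bond's progress is the share made of its change in Wiberg bond order between the path's two ends. The step has a barrier of 24.0 kcal/mol and a reaction energy of +0.2 kcal/mol. The saddle point has C5-C3 at 2.39 Å (bond order 0.26) and C2-C10 at 1.93 Å (bond order 0.52). On the mean the two forming bonds have come 42% of their way at the saddle point; the 210 steps of its class computed alike show a median of 42%, eight of ten between 39% and 44%: this step lies inside that span. These steps split at their median reaction energy, -7.0 kcal/mol: the more downhill half has its saddle points at a median of 41%, the other half at 43%: in this class the bonds have come less far at the saddle points of the more downhill steps; this step is of the less downhill half. Beside two other classes computed alike, from the most downhill on, each with its median reaction energy and the median of how far the bonds have come at its saddle points: 149 steps of the kind a 1,3-dipolar cycloaddition of a nitrile imine to an alkyne: -107.9 kcal/mol, 15%; 94 steps of the kind a six-electron ring closure of a dienylketene to a cyclohexa-2,4-dienone: -28.2 kcal/mol, 28%; this step's own class, 210 steps: -7.0 kcal/mol, 42%. A next step of this step's class has 3 points to allow for around the class's median: eight of ten or more of its steps keep within that; less far the more downhill that next step is. With the geometries unchanged, a better level, ωB97M-V/def2-TZVP, gives this step a reaction energy of -7.2 kcal/mol. In electronic energy the step is therefore downhill, not uphill. At ωB97M-V/def2-TZVP the median reaction energy for this step's class would be about -13 kcal/mol in place of -7.0 kcal/mol.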